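Start with the bonds, and read them off the step itself: `Cc1ccc([N:1]=[N+:4]=[N-:5])cc1.C/[CH:3]=[CH:6]\[N+](=O)[O-]>>Cc1ccc([N:1]2[N:4]=[N:5][C@H:6]([N+](=O)[O-])[C@@H:3]2C)cc1`. What has to be made? N1-C3 and N5-C6, two new bonds. What has to break? As drawn, nothing breaks outright, and C3-C6 and N1-N4 each drop to a single bond. Now look at where these atoms sit. N1 is the azide nitrogen attached to the benzene ring, and N5 is the other end of the azide chain. C3 carries the methyl group and C6 carries the nitro group. So both ends of the azide chain find a partner, and the product holds a five-membered ring of N1, N4, N5, C6 and C3.

The step drawn here, read from left to right, is a 1,3-dipolar cycloaddition of an azide to an alkene.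

Where do the structures come from? The saddle point and the minima on both sides were optimised at B3LYP-D3(BJ)/def2-SVP, in gas phase, and every other level you meet here is a single point on those structures. Two questions are open. How high is the barrier to making N1-C3 and N5-C6? And how far does that number differ from level to level?

Energies are given in electronic energy at B3LYP-D3(BJ)/def2-SVP in the gas phase and a barrier is counted from the separated molecules, unless something else is named. For this step, the calculation gives an 11.7 kcal/mol barrier at B3LYP-D3(BJ)/def2-SVP in the gas phase, in electronic energy, above the separated molecules. And the two sides of the reaction? Between them you have a -25.0 kcal/mol reaction energy at B3LYP-D3(BJ)/def2-SVP in the gas phase, in electronic energy, between the separate, relaxed molecules of the two sides.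

Now keep the structures and change the level, one name at a time. What does the next level give on the same geometries? You get a 20.2 kcal/mol barrier at B3LYP/def2-SVP//B3LYP-D3(BJ)/def2-SVP in the gas phase, in electronic energy, above the separated molecules. For the two sides, you get a -17.0 kcal/mol reaction energy at B3LYP/def2-SVP//B3LYP-D3(BJ)/def2-SVP in the gas phase, in electronic energy, between the separate, relaxed molecules of the two sides. How far is that barrier from the one you started with? Going from B3LYP-D3(BJ)/def2-SVP to B3LYP/def2-SVP//B3LYP-D3(BJ)/def2-SVP, in electronic energy in the gas phase, raises the barrier, counted from the separated molecules, by 8.5 kcal/mol.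

Next, the basis set changes. Here you read an 18.7 kcal/mol barrier at B3LYP/6-31G(d)//B3LYP-D3(BJ)/def2-SVP in the gas phase, in electronic energy, above the separated molecules. The two sides stand at a -18.3 kcal/mol reaction energy at B3LYP/6-31G(d)//B3LYP-D3(BJ)/def2-SVP in the gas phase, in electronic energy, between the separate, relaxed molecules of the two sides. And the shift? Going from B3LYP-D3(BJ)/def2-SVP to B3LYP/6-31G(d)//B3LYP-D3(BJ)/def2-SVP, in electronic energy in the gas phase, raises the barrier, counted from the separated molecules, by 7.0 kcal/mol.

One more level remains, with a new functional and a new basis set. What does it say about the barrier on those same geometries? You find a 14.3 kcal/mol barrier at PBE0-D3(BJ)/def2-TZVP//B3LYP-D3(BJ)/def2-SVP in the gas phase, in electronic energy, above the separated molecules. Across the reaction, you find a -27.8 kcal/mol reaction energy at PBE0-D3(BJ)/def2-TZVP//B3LYP-D3(BJ)/def2-SVP in the gas phase, in electronic energy, between the separate, relaxed molecules of the two sides. One shift remains to be read. Going from B3LYP-D3(BJ)/def2-SVP to PBE0-D3(BJ)/def2-TZVP//B3LYP-D3(BJ)/def2-SVP, in electronic energy in the gas phase, raises the barrier, counted from the separated molecules, by 2.6 kcal/mol.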